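Let us start with the bonds to be made and broken, and here is the step as drawn: `N[C:4](N)=[N:7]O.C[CH:6]=[CH2:5]>>C[CH:6]1[N:7](O)[C:4](N)(N)[CH2:5]1`. What has to happen? Two bonds form, C5-C4 and C6-N7. C6-C5 drops to a single bond, and C4-N7 drops to a single bond as well. Now look at what is attached to what. C4 carries two amino groups, N7 carries a hydroxyl group, C6 carries a methyl group, and C5 is the methylene end of the alkene. Read the product and you find those four atoms closed into a four-membered ring.

Where does the calculation come in? At the saddle point the reacting atoms form a ring of four atoms. That saddle point and the minima on both sides were optimised at B3LYP-D3(BJ)/def2-SVP in the gas phase. Every other level you meet today is a single point on those geometries. Two questions stand open. How high is this barrier? And how far does its number differ from level to level?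

A word on the convention: energies are given in electronic energy at B3LYP-D3(BJ)/def2-SVP in the gas phase, unless something else is named, and a barrier is counted from the separated molecules. Take the shifts now, one level at a time. Going from B3LYP-D3(BJ)/def2-SVP to B3LYP/def2-SVP//B3LYP-D3(BJ)/def2-SVP, in electronic energy in the gas phase, raises the barrier, counted from the separated molecules, by 6.6 kcal/mol. What about the level with another functional and another basis set? Going from B3LYP-D3(BJ)/def2-SVP to ωB97M-V/def2-TZVP//B3LYP-D3(BJ)/def2-SVP, in electronic energy in the gas phase, raises the barrier, counted from the separated molecules, by 2.1 kcal/mol. And the barriers themselves, in the same order? On the geometries optimised at B3LYP-D3(BJ)/def2-SVP, the saddle point's and those of the minima on both sides, the barrier in electronic energy above the separated molecules in the gas phase comes to 54.5 kcal/mol at B3LYP-D3(BJ)/def2-SVP, 61.0 kcal/mol at B3LYP/def2-SVP and 56.6 kcal/mol at ωB97M-V/def2-TZVP.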